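The forecaster saw the drawn structures, the bonds that change, the level and the medium. It saw no number from the calculation. I begin with the same drawing.

`COC(=O)[C@@H](O)[C@H]1C(C)([C:3]([O:4][CH2:5][CH:6]=[CH2:9])=[CH:1][C@H]2[C@]1(C)[C@@H]1C([C@@]3([C@]([C@H](c4cocc4)OC(=O)C3)(CC1)C)O2)=C)C>>[C@@H:1]1([CH2:9][CH:6]=[CH2:5])[C@@H]2O[C@@]34C(=C)[C@@H]([C@@]2([C@@H]([C@H](O)C(OC)=O)C([C:3]1=[O:4])(C)C)C)CC[C@]3([C@@H](OC(C4)=O)c1cocc1)C`

In kind, the step is a Claisen shift of an allyl enol ether.

I read the atoms. In the reactant, C3 and C1 share a double bond. C3 carries O4 and stands next to the carbon with two methyl groups. C1 is a ring carbon with one hydrogen. O4 carries the allyl unit through C5, and C9 is the terminal methylene of that unit. Now the changes, one at a time. C5-O4 breaks. C9-C1 forms. C3-C1 becomes single. O4-C3 becomes a double bond. C6-C5 becomes double. C9-C6 falls to a single bond. In the product, C3 is a ketone carbon and the allyl unit hangs on C1. That settles the bonds.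

Next comes the forecaster's reasoning. The forecaster reasoned that alkyl substitution on C3 would help the carbonyl develop. It expected that help to lower the barrier slightly. It thought the ether oxygen near C1 would be mildly withdrawing. It expected the neighbouring centre and the polycyclic face to hinder C9 in its approach to C1. The forecaster judged that the balance should put the barrier slightly below that of the unsubstituted parent.

For the geometry, the forecaster expected the breaking bond to be further along than the forming one. It reasoned that donor substitution would favour dissociative character. C5-O4 should then be stretched beyond the parent's value. It expected C9-C1 to stay long since the hindered ring carbon should close late.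

I turn to the calculation, and I need its terms before any energy. Here they are: gas-phase electronic energy is meant, counted from the path's first minimum, except where stated.

OrbMol v2 (a neural network potential) gave both geometries and energies.

How high is the step? The calculation yields a barrier that comes to 32.8 kcal/mol. The path started from a single starting conformer.

The blind guess of 28.0 kcal/mol for the barrier lies 4.8 kcal/mol under the calculated value.

For the energy balance of the step I note a reaction energy of -12.5 kcal/mol from start to end of the path.

Now the saddle point, bond by bond. Wiberg bond orders stem from GFN2-xTB.

I take the ring side of the six reacting atoms now. There I read C3-C1 with a bond order of 1.44 in the transition state and O4-C3 with a bond order of 1.40.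

The allyl side comes next, with C6-C5 with a bond order of 1.41 and C9-C6 with a bond order of 1.53.

Then the bond that breaks. It appears as C5-O4 with a bond order of 0.41.

For its intact form I read C5-O4 at 1.42 Å in the path's first minimum.

Next to that stands C5-O4 at 1.95 Å in the transition state.

The forecast of 2.00 Å for C5-O4 is 0.05 Å longer than the calculated value.

Last, the new bond. It shows up as C9-C1 with a bond order of 0.33.

In its finished form I read C9-C1 at 1.54 Å in the path's last minimum.

Against that stands C9-C1 at 2.26 Å at the saddle point.

The forecast of 2.35 Å for C9-C1 is 0.09 Å longer than the calculated value. The potential mimics ωB97M-V/def2-TZVPD. To agree with DFT on similar steps, the energy of the saddle point was lowered by three tenths of a kcal/mol.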